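`C[C:9](C)([OH:3])[CH2:2][C:7](N)=O`

The bonds to look at are C7-O3, C2-C7, C9-O3 and C9-C2, all in `C[C:9](C)([OH:3])[CH2:2][C:7](N)=O>>C[C:9](C)=[CH2:2].N[C:7](=O)[OH:3]`. This step is classed by the bonds that change in it: a carbon-oxygen bond forms, a carbon-carbon bond breaks, a carbon-oxygen bond breaks and a carbon-carbon single bond becomes a double bond; the other members are steps that start from one molecule, taken from two public data sets and computed anew, that share this pattern. In the steps of one class the same bonds change and the same ones share an atom; the members have at most 10 non-hydrogen atoms.

The starting molecule `C[C:9](C)([OH:3])[CH2:2][C:7](N)=O` is an open-chain amide that also holds a tertiary alcohol. C9 is the alcohol carbon: it carries two methyl groups and the hydroxyl oxygen O3, which has one hydrogen on it, and it is bonded to the methylene carbon C2. C2 is bonded on its other side to C7, the amide carbon, and C7 carries the carbonyl oxygen and an amino group with two hydrogens. O3 and C7 have no bond between them in the reactant; C9 and C2 separate them along the chain. In the step, C9-O3 breaks, C2-C7 breaks, C7-O3 forms and C9-C2 rises to a double bond. At the saddle point the reacting atoms C7, O3, C9 and C2 form a ring of four atoms. Two molecules come out: `[CH2:2]=[C:9](C)C`, isobutene, whose new double bond joins C9 to C2, now a terminal methylene; and `N[C:7](=O)[OH:3]`, carbamic acid, in which C7 bears O3 as a new hydroxyl group beside its carbonyl oxygen and amino group.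

On geometries from B3LYP-D3(BJ)/def2-SVP throughout: electronic energies in the gas phase, with barriers from the minimum at the reactant end of the path. 70.3 kcal/mol at B3LYP-D3(BJ)/def2-SVP, 71.8 kcal/mol at ωB97M-V/def2-TZVP: this step's barrier moves by +1.5 kcal/mol between the two. The class's own record, 343 steps computed alike: a median move of +3.6 kcal/mol, eight of ten from +0.9 kcal/mol to +6.6 kcal/mol: this step lies inside that span. The barrier at ωB97M-V/def2-TZVP of a next step computed alike is estimated by its barrier at B3LYP-D3(BJ)/def2-SVP with the class's median added, give or take 3.0 kcal/mol: of the steps counted, eight of ten or more bear that out. This step's own barriers, 70.3 kcal/mol at B3LYP-D3(BJ)/def2-SVP and 71.8 kcal/mol at ωB97M-V/def2-TZVP, differ by 1.5 kcal/mol; with the median added the sum reads 73.9 kcal/mol and misses by 2.1 kcal/mol: within the allowance; for this one step adding the median widens the miss. This step is one of the 343 steps counted.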